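The step as drawn: `CC(C)[C:4]([C-:2](C(F)(F)F)[N+:7](C)=[CH2:3])=[O:1]>>CC(C)[C:4]1=[C:2](C(F)(F)F)[N:7](C)[CH2:3][O:1]1`. One bond has to form, C3-O1, and nothing is drawn as breaking. As drawn, from left to right, this step is a ring closure of an acyl azomethine ylide to a 4-oxazoline. In the drawing, C2-C4 rises to a double bond. N7-C3 drops to a single bond, and C4-O1 drops to a single bond.

What sits on these atoms? C3 is a methylene end on N7, and N7 also carries a methyl group. C2 bears the trifluoromethyl group. C4 bears an isopropyl group and O1. The product holds a five-membered ring.

Now my questions. How long is C3-O1 at the saddle point? How far have the bonds moved there? What happens to the charge on each end of the new bond? How high is the climb, and where does the step end?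

I start with the geometry. The optimised saddle point has a single imaginary frequency of 241i cm-1 and C3-O1 at 2.07 Å at the transition state. I set beside that the closed ring, with C3-O1 at 1.45 Å at the product end of the path.

Next, how far along is each bond? For this, by bond order is meant the Wiberg bond order in the IAO basis, by charge the IAO charge, at B3LYP-D3(BJ)/def2-SVP. The new bond stands at a bond order of 0.35 for C3-O1 at the transition state, and C3-O1 has made 30% of its change in bond order. For the other bonds I named, I read a bond order of 1.38 for C2-C4, a bond order of 1.45 for C4-O1 and a bond order of 1.46 for N7-C3. The transition state is early.

I turn to the charges, one atom at a time. The calculation places -0.17 e on C3 at the reactant end of the path and -0.03 e on C3 at the transition state. At the other end of the new bond I find -0.49 e on O1 at the reactant end of the path and -0.46 e on O1 at the transition state.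

Does anything stop between the two ends? The path runs in two stages through a single transition state, with no minimum between them.

That leaves the energy. What follows is electronic energy at ωB97M-V/def2-TZVP on geometries from B3LYP-D3(BJ)/def2-SVP in the gas phase, with each barrier counted from the minimum at the reactant end of the path, wherever nothing else is named. The climb comes out as a barrier that comes to 1.4 kcal/mol in electronic energy above the minimum at the reactant end of the path at ωB97M-V/def2-TZVP//B3LYP-D3(BJ)/def2-SVP in the gas phase. The step ends with a reaction energy of -17.8 kcal/mol in electronic energy between the minima at the two ends of the path at ωB97M-V/def2-TZVP//B3LYP-D3(BJ)/def2-SVP in the gas phase.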